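`CO[C:1]1=[C:8](C)[CH2:3]C[CH2:5]1>>CO[C:1]1=[CH:5]C[CH:3]=[C:8]1C.[H][H]`

`CC(=O)O[C:1]1=[C:8](C)[CH2:3]C[CH2:5]1>>CC(=O)O[C:1]1=[CH:5]C[CH:3]=[C:8]1C.[H][H]`

Each of the two reactions drawn here, read from left to right, is a loss of dihydrogen from a five-membered ring (a 1,4-elimination across the ring).

One change separates the two structures: the group on C1 is a methoxy group in the methoxy member and an acetoxy group in the acetoxy member. Everything else in the drawings is shared. Each reactant is a cyclopentene ring with its double bond between C1 and C8, a methyl group on C8, and the oxygen of the changed group on C1. Going round the ring from C8: C3, an unlabelled methylene carbon, C5, then back to C1. C3 carries H3 and C5 carries H5, and those are the two hydrogens that leave. In both reactions H3-C3 breaks, C5-H5 breaks, and H3-H5 forms: one new bond, two broken. In the ring, C8-C1 drops to a single bond, while C3-C8 and C1-C5 each rise to a double bond. Where the changed group sits: C1 keeps all its neighbours and has no hydrogen to give up, but it is directly bonded to C5, which gives up H5, and to C8, the ring carbon next to C3. Each member ends as dihydrogen plus a cyclopentadiene carrying that member's group on C1 and the methyl group on C8, with the unlabelled methylene carbon as the one saturated ring atom.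

Either member's barrier starts from the reactant at its lowest located minimum; electronic energy and the level B3LYP-D3(BJ)/def2-SVP apply to every barrier here; two barriers that lie 1.0 kcal/mol or less apart count as too close to call; no structure is optimised anew in the solvent model: the geometries are the gas-phase ones.

The methoxy member comes to a barrier of 59.8 kcal/mol in the gas phase, the acetoxy member to one of 62.2 kcal/mol: the methoxy member has the lower barrier, by 2.4 kcal/mol.

The methoxy member's barrier stands at 59.5 kcal/mol and the acetoxy member's at 62.2 kcal/mol in a conductor-like polarizable continuum model of toluene; between the two lies a gap of 2.7 kcal/mol, the methoxy member being the lower.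

The change from the gas phase to the conductor-like model of toluene moves the methoxy member's barrier by -0.3 kcal/mol and the acetoxy member's by 0.0 kcal/mol: the gap (the acetoxy member's barrier less the methoxy member's) goes from +2.4 kcal/mol to +2.7 kcal/mol and so moves by 0.3 kcal/mol.

With 245 pairs of 213 reactions of this class counted, a single barrier moves by a median of 0.3 kcal/mol, the gap of a pair by a median of 0.1 kcal/mol, signs left aside; eight of ten gaps stay within 0.1 kcal/mol; of the 72 pairs whose gap is called in the gas phase, the order in the conductor-like model of toluene is the same in 64, the reverse in none and too close to call in 8; this pair is one of those counted.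

Where a further pair of the class comes in, the estimate of the gap in the conductor-like model of toluene is the gap in the gas phase, to within 0.1 kcal/mol in eight cases of ten; a single barrier is another matter: its median move, 0.3 kcal/mol, is at least twice the gap's, 0.1 kcal/mol; how true the continuum model is lies outside these numbers.

This pair's gap moves by 0.3 kcal/mol, beyond the allowance of 0.1 kcal/mol; the pair's order holds: the methoxy member has the lower barrier in the gas phase and in the conductor-like model of toluene.

How often such an estimate holds was counted on some computed cases of the class; for further cases it may hold less often.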